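Which bonds change between the labelled atoms in `O=[S@@:7](c1ccccc1)[O:5][CH2:6][C:2]#[C:9]c1ccco1>>O=[S:7](c1ccccc1)(=[O:5])[C:9](c1ccco1)=[C:2]=[CH2:6]`, and where does the barrier of this step stand in its class?

C9-S7 has to be made and C6-O5 has to be broken. As drawn, from left to right, this step is a [2,3] rearrangement of a propargyl sulfinate to an allenyl sulfone.

The reactant is a sulfinate ester: S7 carries a phenyl ring, an oxo oxygen that bears no label and the single-bonded O5, and it is drawn as a stereocentre. O5 links S7 to C6, a methylene carbon with two hydrogens, and C6 is joined to C2. C2 and C9 share a triple bond, and C9 carries a furan ring through the ring carbon next to the furan oxygen. The new bond C9-S7 joins the sulfur to the alkyne carbon at the other end of the three-carbon chain from O5. O5-S7 rises to a double bond. C2-C6 rises to a double bond, and C9-C2, a triple bond in the reactant, is a double bond in the product. In the product S7 carries the phenyl ring, two oxo oxygens, one of them O5, and C9, with no stereo mark in the drawing. C2 carries two double bonds and no hydrogen, and C6 is a terminal methylene group. At the saddle point the reacting atoms S7, O5, C6, C2 and C9 form a ring of five atoms.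

Barriers are told in electronic energy, at B3LYP-D3(BJ)/def2-SVP; each barrier stands above the reactant at its lowest located minimum; the geometries are those optimised in the gas phase, and a solvent model enters by single-point energies on them. For this step a barrier of 31.6 kcal/mol in the gas phase stands beside one of 31.0 kcal/mol in a conductor-like polarizable continuum model of toluene; the shift with the change of medium is -0.6 kcal/mol. In the class as counted, 85 steps, the median shift of the barrier is -1.0 kcal/mol; eight of ten lie between -1.6 kcal/mol and -0.7 kcal/mol; this step is one of the counted; it lies above that span. If a further step of this class is in question, the barrier in the gas phase less 1.0 kcal/mol serves as the estimate of the one in the conductor-like model of toluene; the margin that goes with the estimate is 0.6 kcal/mol, the span's greatest distance from the median; the margin speaks of the shift alone and leaves open whether the continuum model is right; with 0.6 kcal/mol of margin on 1.0 kcal/mol, eight cases of ten share the sign of the shift, while its size runs from -1.6 kcal/mol to -0.7 kcal/mol: which way is settled, how far is not. This step's barrier by the rule is 31.6 kcal/mol less 1.0 kcal/mol, which is 30.6 kcal/mol, while the conductor-like model of toluene gives 31.0 kcal/mol; the two lie 0.4 kcal/mol apart, inside the margin; without the 1.0 kcal/mol of the rule the gap is 0.6 kcal/mol; a step past the span's end nearer the median may still be inside the margin, which goes by the longer side. A basis as small as def2-SVP describes oxidised sulfur poorly. On the same geometries the more reliable ωB97M-V/def2-TZVP gives this step a gas-phase barrier of 25.4 kcal/mol.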